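In `CO[B:8](OC)[CH2:2]/[CH:9]=[CH:6]\C.FC(F)(F)[CH:3]=[O:4]>>CO[B:8](OC)[O:4][C@@H:3](C(F)(F)F)[C@@H:6](C)[CH:9]=[CH2:2]`, the boron atom B8 carries two methoxy groups and the methylene carbon C2, the alkene carbon C6 carries a methyl group, and the carbonyl carbon C3 carries a trifluoromethyl group. The step drawn here, read from left to right, is an allylboration of an aldehyde. As drawn, C6-C3 and B8-O4 form and C2-B8 breaks. C9-C2 rises to a double bond, C6-C9 drops to a single bond and O4-C3 drops to a single bond. The reacting atoms form a ring of six atoms, and the transition state is a chair.

How high should the barrier of such a step be? The forecaster reasoned that the trifluoromethyl group would make C3 an unusually good electrophile. It expected this to lower the barrier against that of an ordinary aliphatic aldehyde. The forecaster reasoned that the two methoxy groups would dampen the Lewis acidity of boron and raise the barrier somewhat. The forecaster judged that the electrophilic aldehyde should dominate. On the energy of the whole step, the forecaster reasoned that a carbon-boron bond and a carbon-oxygen pi bond would be traded for a boron-oxygen bond and a new carbon-carbon sigma bond. That exchange should be favourable. The product should gain further from oxygen donation into boron.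

For the numbers that follow, the level is ωB97M-V/def2-TZVP//B3LYP-D3(BJ)/def2-SVP in the gas phase and the energies are given in electronic energy, unless something else is named; a barrier is counted from the separated molecules. The calculation gives a 3.4 kcal/mol barrier in electronic energy above the separated molecules at ωB97M-V/def2-TZVP//B3LYP-D3(BJ)/def2-SVP in the gas phase. The blind forecast of 9.0 kcal/mol for the barrier in electronic energy above the separated molecules at ωB97M-V/def2-TZVP//B3LYP-D3(BJ)/def2-SVP in the gas phase was 5.6 kcal/mol too high.

That figure is bare electronic energy, and the further terms can be taken one at a time. Zero-point energy is the vibrational energy that a molecule keeps even at absolute zero. Including it, the saddle point shows a 4.9 kcal/mol barrier in electronic energy with zero-point energy above the separated molecules at ωB97M-V/def2-TZVP//B3LYP-D3(BJ)/def2-SVP in the gas phase. Enthalpy brings a 3.9 kcal/mol barrier in enthalpy above the separated molecules at ωB97M-V/def2-TZVP//B3LYP-D3(BJ)/def2-SVP in the gas phase. Free energy then brings a 19.9 kcal/mol barrier in free energy (harmonic, 1 atm) above the separated molecules at ωB97M-V/def2-TZVP//B3LYP-D3(BJ)/def2-SVP in the gas phase. Treating the low modes after Grimme yields a 19.9 kcal/mol barrier in free energy (low modes after Grimme, 1 atm) above the separated molecules at ωB97M-V/def2-TZVP//B3LYP-D3(BJ)/def2-SVP in the gas phase. A change of standard state gives an 18.0 kcal/mol barrier in free energy (low modes after Grimme, 1 M) above the separated molecules at ωB97M-V/def2-TZVP//B3LYP-D3(BJ)/def2-SVP in the gas phase.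

The count can also begin at a second point. That zero gives an 11.6 kcal/mol barrier in electronic energy above the complex of the two partners at ωB97M-V/def2-TZVP//B3LYP-D3(BJ)/def2-SVP in the gas phase. In free energy the same start gives a 14.2 kcal/mol barrier in free energy (low modes after Grimme, 1 M) above the complex of the two partners at ωB97M-V/def2-TZVP//B3LYP-D3(BJ)/def2-SVP in the gas phase. Counted from the complex of the two partners the barrier in electronic energy at B3LYP-D3(BJ)/def2-SVP in the gas phase is 11.4 kcal/mol higher than counted from the separated molecules. Keep basis-set superposition in mind: with a double-zeta basis, partners that sit close use each other's basis functions, so the complex and the saddle point both come out a few kcal/mol too low relative to the separated molecules.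

What remains is where the step leads. The path ends with a reaction energy of -44.5 kcal/mol in electronic energy between the minima at the two ends of the path at ωB97M-V/def2-TZVP//B3LYP-D3(BJ)/def2-SVP in the gas phase. The calculation also holds a reaction energy of -43.5 kcal/mol in electronic energy between the minima at the two ends of the path at B3LYP-D3(BJ)/def2-SVP in the gas phase. The two sides show a reaction energy of -52.8 kcal/mol in electronic energy between the separate, relaxed molecules of the two sides at ωB97M-V/def2-TZVP//B3LYP-D3(BJ)/def2-SVP in the gas phase. The blind forecast of -27.0 kcal/mol for the reaction energy in electronic energy between the separate, relaxed molecules of the two sides at ωB97M-V/def2-TZVP//B3LYP-D3(BJ)/def2-SVP in the gas phase was 25.8 kcal/mol too high.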